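Look at the two molecules before anything else. The dipole `[CH:1]#[N+:2][O-:9]` is three heavy atoms in a row: C1 with its one hydrogen, N2 with a formal positive charge, O9 with a formal negative one. The alkene `O=[N+]([O-])/[CH:3]=[CH:8]/C1CC1` has a trans double bond, C8-C3. C3 carries the nitro group and C8 carries the cyclopropyl ring. What has to happen? C1-C8 forms and O9-C3 forms, and the product `O=[N+]([O-])[C@H]1ON=C[C@@H]1C1CC1` holds a ring of five atoms with the nitro group next to the ring oxygen.

How high would you put the barrier from the drawings alone? The forecaster reasoned that the nitro group should pull the alkene's orbitals down and let donation from the dipole control the approach. It reasoned that this should bring the barrier below that of a plain alkene. The forecaster thought the cyclopropyl group would push the barrier back up a little. For the reaction energy, the forecaster argued that two new single bonds would replace the alkene's pi bond and a pi system of the dipole, so that the step should release a great deal of energy. It expected the lost conjugation between nitro group and alkene to take a small part of that back.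

Now a convention: energies are given in electronic energy at ωB97M-V/def2-TZVP//B3LYP-D3(BJ)/def2-SVP in the gas phase, unless something else is named, and a barrier is counted from the separated molecules. For this saddle point the calculation gives a barrier in electronic energy above the separated molecules at ωB97M-V/def2-TZVP//B3LYP-D3(BJ)/def2-SVP in the gas phase that comes to 15.7 kcal/mol. On the height of the climb, the blind forecast of 11.0 kcal/mol for the barrier in electronic energy above the separated molecules at ωB97M-V/def2-TZVP//B3LYP-D3(BJ)/def2-SVP in the gas phase was 4.7 kcal/mol too low. The blind forecast of -46.0 kcal/mol for the reaction energy in electronic energy between the separate, relaxed molecules of the two sides at ωB97M-V/def2-TZVP//B3LYP-D3(BJ)/def2-SVP in the gas phase was 1.1 kcal/mol too high, which counts as a hit.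

Which other numbers may be called the barrier of this same saddle point? Start with the kind of energy. With the vibrations at rest counted in, going from electronic energy to electronic energy with zero-point energy at B3LYP-D3(BJ)/def2-SVP in the gas phase raises the barrier, counted from the separated molecules, by 1.3 kcal/mol. One kind onward, going from electronic energy to enthalpy at B3LYP-D3(BJ)/def2-SVP in the gas phase moves the barrier, counted from the separated molecules, by 0.3 kcal/mol, which counts as about the same. Next you meet a barrier in free energy (harmonic, 1 atm) above the separated molecules at ωB97M-V/def2-TZVP//B3LYP-D3(BJ)/def2-SVP in the gas phase that comes to 28.3 kcal/mol. What is the treatment of low modes after Grimme? Each vibration's entropy is placed between that of a harmonic oscillator and that of a free rotor, the softer the vibration the closer to the rotor, while zero-point energy and enthalpy stay harmonic. Treated that way, the same climb appears as a barrier in free energy (low modes after Grimme, 1 atm) above the separated molecules at ωB97M-V/def2-TZVP//B3LYP-D3(BJ)/def2-SVP in the gas phase that comes to 28.6 kcal/mol. Change the standard state as well and you have a barrier in free energy (low modes after Grimme, 1 M) above the separated molecules at ωB97M-V/def2-TZVP//B3LYP-D3(BJ)/def2-SVP in the gas phase that comes to 26.7 kcal/mol.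

And with the geometries kept and the level changed? Side by side, the barrier in electronic energy above the separated molecules in the gas phase, always with the saddle point and the minima on both sides as optimised at B3LYP-D3(BJ)/def2-SVP, comes to 11.3 kcal/mol at B3LYP-D3(BJ)/def2-SVP, 18.3 kcal/mol at M06-2X/def2-TZVP, 13.0 kcal/mol at PBE0-D3(BJ)/def2-TZVP, 14.6 kcal/mol at ωB97X-D/def2-SVP and 15.7 kcal/mol at ωB97M-V/def2-TZVP. Against the geometry's own level, going from B3LYP-D3(BJ)/def2-SVP to PBE0-D3(BJ)/def2-TZVP//B3LYP-D3(BJ)/def2-SVP, in electronic energy in the gas phase, raises the barrier, counted from the separated molecules, by 1.7 kcal/mol. Likewise, going from B3LYP-D3(BJ)/def2-SVP to ωB97X-D/def2-SVP//B3LYP-D3(BJ)/def2-SVP, in electronic energy in the gas phase, raises the barrier, counted from the separated molecules, by 3.3 kcal/mol. Finally, going from B3LYP-D3(BJ)/def2-SVP to M06-2X/def2-TZVP//B3LYP-D3(BJ)/def2-SVP, in electronic energy in the gas phase, raises the barrier, counted from the separated molecules, by 7.0 kcal/mol.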